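Take a look at the reaction as drawn: `Fc1cc(F)cc(-c2c[c:2]([O:9][CH2:3][CH:4]=[CH2:8])[cH:1][cH:7][cH:11]2)c1>>Fc1cc(F)cc(C2=C[C:2](=[O:9])[C@@H:1]([CH2:8][CH:4]=[CH2:3])[CH:7]=[CH:11]2)c1`. What sits on the reacting atoms? You see a six-membered carbon ring in which C2 bears O9, and O9 carries an allyl group: C3 is the methylene on oxygen, C4 the inner alkene carbon and C8 the terminal methylene. Next to C2 stand two ring carbons that carry hydrogen, the labelled C1 and an unlabelled one. From C1 the ring runs on through C7 and C11 to the carbon that bears the difluorophenyl group. That group therefore stands meta to O9 and para to C1, and its two fluorines sit meta to the link between the rings.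

Now compare the two sides. Which sigma bonds are different? On the right, C8 is bonded to C1 and O9 has parted from C3: C1-C8 forms and O9-C3 breaks. The allyl chain has moved from oxygen to the ortho carbon, and it is attached through its other end. C3 is now the terminal methylene of the alkene, while C8 is the methylene on the ring.

And the double bonds? In the chain, C3-C4 rises to a double bond and C4-C8 drops to a single bond. In the ring, C2-O9 rises to a double bond, C1-C2 drops to a single bond, C1-C7 drops to a single bond and C7-C11 rises to a double bond. C1 keeps its hydrogen and becomes a saturated stereocentre, so the product as drawn is a cyclohexadienone, with a ketone at C2. This is a Claisen rearrangement.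

What does the saddle point look like? In the calculation, C1, C2, O9, C3, C4 and C8 form a ring of six atoms there, in a boat shape, and C1-C7 and C7-C11 lie outside it.

How high is this step? Energies are electronic, at B3LYP-D3(BJ)/def2-SVP; the barrier is counted from the minimum at the reactant end of the path; each number in a solvent rests on single points at the gas-phase geometries and is set against the gas phase; 0.5 kcal/mol or less counts as about the same. The calculation finds a barrier of 37.6 kcal/mol in the gas phase. The conductor-like model lowers the barrier by 2.1 kcal/mol in acetonitrile and lowers it by 1.1 kcal/mol in toluene. SMD lowers the barrier by 1.6 kcal/mol in acetonitrile and lowers it by 0.8 kcal/mol in toluene. The conductor-like model and SMD lie within 0.5 kcal/mol of each other in the barrier, for each solvent. By charge is meant the IAO charge. The labelled atoms are C1, C2, C7 and C11 of the carbon ring that bears the oxygen, O9 of the ether, and C3, C4 and C8 of the allyl group; at them C1-C8 forms, O9-C3 breaks, C2-O9, C3-C4 and C7-C11 rise to double bonds, and C1-C2, C4-C8 and C1-C7 drop to single bonds. At the transition state the labelled atoms bear 0.22 e more charge, signs aside, than at the reactant end of the path. In every 100 steps computed alike whose labelled atoms bear over 0.10 e more charge, signs aside, at the transition state, acetonitrile in the conductor-like model lowers the barrier in 64, raises it in 16 and leaves it about the same in 20: this step belongs to the 64 with the lower barrier; in SMD acetonitrile lowers this step's barrier.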